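The methyl member: `C[N:7]=[N+:8]=[N-:1].Fc1cccc([C:9]#[CH:5])c1>>C[n:7]1[n:8][n:1][cH:5][c:9]1-c1cccc(F)c1`. The allyl member: `C=CC[N:7]=[N+:8]=[N-:1].Fc1cccc([C:9]#[CH:5])c1>>C=CC[n:7]1[n:8][n:1][cH:5][c:9]1-c1cccc(F)c1`. The pair shown is made of two reactions of a single class: from left to right as drawn, a 1,3-dipolar cycloaddition of an azide to an alkyne each time.

Both reactions share one alkyne, whose C9 bears the fluorophenyl ring and whose C5 bears a hydrogen, and both share an azide chain running N7, N8, N1. Each left-hand side holds two separate molecules, the azide and that alkyne. Each right-hand side holds a single molecule, built on a five-membered triazole ring of N7, N8, N1, C5 and C9. That molecule has two bonds that the left-hand side lacks: N7-C9 and N1-C5. Gone are the triple bond drawn between C9 and C5 and the two double bonds drawn along N7-N8 and N8-N1; each of these atom pairs remains bonded as ring neighbours. The formal charges drawn on N8 and N1 are gone too. The one group that is changed stands on N7: a methyl group in the methyl member, an allyl group in the allyl member. On both sides of each reaction it sits directly on N7, an atom whose bonds change. On the right-hand side, N7 joins that group to the ring, next to C9. In the allyl member, a methylene carbon is the atom bonded to N7, and the carbon-carbon double bond of the group stands with that one carbon between it and N7.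

Either member's reaction energy is a difference between the separate, relaxed molecules of the two sides: right-hand side less left-hand side; the four reaction energies are computed at B3LYP-D3(BJ)/def2-SVP for the gas phase; the same structures, optimised at B3LYP-D3(BJ)/def2-SVP, are used for both kinds of energy, and the harmonic frequencies come from that level; reaction energies are ranked with their signs, the more negative being the lower, and not ranked at 1.0 kcal/mol or less apart; the conditions behind a free energy are an ideal gas at 1 atm for each molecule, and 298.15 K; where two molecules become one, the free motion of two is traded for vibration in one, and the entropy so lost puts the reaction energy in free energy above the electronic one. In electronic energy the methyl member shows a reaction energy of -74.2 kcal/mol, the allyl member one of -75.3 kcal/mol: a difference of 1.1 kcal/mol, and the allyl member lies lower. For the reaction energy in free energy the calculation returns -55.4 kcal/mol for the methyl member and -56.1 kcal/mol for the allyl member; with a difference of 0.7 kcal/mol no lower member is named. Run the allyl member's reaction forwards and the methyl member's backwards, on paper: the energy of that exchange is the allyl member's reaction energy less the methyl member's. The step from electronic energy to free energy changes the reaction energy of the methyl member by +18.8 kcal/mol and that of the allyl member by +19.2 kcal/mol: the difference goes from -1.1 kcal/mol to -0.7 kcal/mol, a change of 0.4 kcal/mol. The count for this class covers 420 pairs built from 327 reactions: 0.4 kcal/mol is the median size of a difference's change, 18.2 kcal/mol that of a reaction energy's shift; in eight pairs out of ten the change is 0.8 kcal/mol or less; for the 264 pairs that can be ranked in electronic energy, the ranking in free energy is the same in 225, reversed in none and too close to call in 39; this pair is part of that count. In the case of one more pair from this class, the difference in free energy can be put equal to the one in electronic energy, a rule that is off by 0.8 kcal/mol or less eight times out of ten; of the 264 ranked pairs the ranking survives in 225; single reaction energies are shifted at least twice as much, 18.2 kcal/mol against 0.4 kcal/mol in the median; whether the harmonic treatment is right in itself, these counts do not say. This pair's own difference changes by 0.4 kcal/mol between the two settings, within the rule's 0.8 kcal/mol; and a ranking is possible in electronic energy (the allyl member lower) but not in free energy.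

How often such an estimate holds was counted on some computed cases of the class; for further cases it may hold less often.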